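`c1ccc(O[C@@H:9]([CH2:5][CH:8]=[CH2:1])[CH:3]=[CH2:7])cc1>>c1ccc(O/[CH:9]=[CH:3]\[CH2:7][CH2:1][CH:8]=[CH2:5])cc1`

`CCOC(=O)[C@H:9]([CH2:5][CH:8]=[CH2:1])[CH:3]=[CH2:7]>>CCOC(=O)/[CH:9]=[CH:3]\[CH2:7][CH2:1][CH:8]=[CH2:5]`

The two reactions drawn here belong to one class: read from left to right, each is a Cope rearrangement.

One thing differs between the two drawings: the group on C9, a phenoxy group in the phenoxy member and an ethoxycarbonyl group in the ethoxycarbonyl member. Phenoxy is attached through its oxygen, ethoxycarbonyl through its carbonyl carbon. Each reactant is an open chain of six carbons, C7, C3, C9, C5, C8, C1, with a terminal double bond at each end, C3-C7 and C1-C8. C9 is a stereocentre carrying the varied group, one hydrogen, C3 and C5. For both members: C1-C7 forms, joining the two chain ends, and C5-C9 breaks, in the middle of the chain. C3-C7 drops to a single bond, C1-C8 drops to a single bond, C9-C3 rises to a double bond, and C8-C5 rises to a double bond. The varied group stands directly on C9, one end of the breaking bond. Each product is again an open chain of six carbons, now in the order C5, C8, C1, C7, C3, C9, with the varied group on its end carbon C9. The C9-C3 double bond is drawn cis, with the group and C7 on one side. The phenoxy member gives an enol ether, the ethoxycarbonyl member an unsaturated ethyl ester.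

At 1.0 kcal/mol or less a gap counts as too close to call; the zero of both barriers is the reactant at its lowest located minimum; no structure is optimised anew for the other kind of energy: geometries and harmonic frequencies are those of B3LYP-D3(BJ)/def2-SVP; all barriers here come from one level, B3LYP-D3(BJ)/def2-SVP, in the gas phase; 298.15 K and 1 atm, ideal gas, are the conditions of the free energies.

In electronic energy, the phenoxy member has a barrier of 31.3 kcal/mol and the ethoxycarbonyl member one of 28.0 kcal/mol; between the two lies a gap of 3.3 kcal/mol, the ethoxycarbonyl member being the lower.

The phenoxy member comes to a barrier of 32.4 kcal/mol in free energy, the ethoxycarbonyl member to one of 29.4 kcal/mol: the two lie 3.0 kcal/mol apart, and the ethoxycarbonyl member has the lower barrier.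

Going from electronic energy to free energy, the barrier of the phenoxy member moves by +1.1 kcal/mol, that of the ethoxycarbonyl member by +1.4 kcal/mol; taken as the ethoxycarbonyl member's barrier less the phenoxy member's, the gap is -3.3 kcal/mol in electronic energy and -3.0 kcal/mol in free energy, a move of 0.3 kcal/mol.

Among 249 counted pairs that 192 reactions of the class form, 0.7 kcal/mol is the median size of a barrier's move and 0.4 kcal/mol that of a gap's; eight of ten gaps move by 0.7 kcal/mol or less; among the 150 pairs with a called gap in electronic energy the order is the same in free energy for 139, the other way round for none and too close to call for 11; this pair is one of those counted.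

For a further pair of this class, the gap in free energy is estimated as the gap in electronic energy, plus or minus 0.7 kcal/mol in eight cases of ten; a single barrier moves further, though by less than twice as much: 0.7 kcal/mol in the median against 0.4 kcal/mol; these numbers are on the change of the kind of energy alone, not on how true the harmonic treatment is.

This pair's own move of the gap, 0.3 kcal/mol, lies within the 0.7 kcal/mol of eight in ten; and the order stands: the lower barrier is the ethoxycarbonyl member's in electronic energy and in free energy.

How often such an estimate holds was counted on some computed cases of the class; for further cases it may hold less often.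

Outside that comparison, on the same geometries, the more reliable ωB97M-V/def2-TZVP gives electronic barriers of 38.4 kcal/mol for the phenoxy member and 35.7 kcal/mol for the ethoxycarbonyl member.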